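In `COCC(=O)[N:8]=[S@@:7](C)[CH2:9][C:1](C)=[CH2:5]>>COCC(=O)[N:8]([CH2:5][C:1](C)=[CH2:9])[S:7]C`, the bond to be made is C5-N8 and the bond to be broken is C9-S7. The step drawn here, read from left to right, is a [2,3] rearrangement of an allyl sulfilimine to an N-allyl sulfenamide.

What stands at the sulfur end of the reactant? S7 is a stereocentre as drawn and carries a methyl group, the methylene C9 and a double bond to N8. N8 carries a methoxyacetyl group, joined through its carbonyl carbon.

What stands at the carbon end? C9 is joined to C1, and C1 bears a methyl group and a double bond to the terminal methylene C5. N8 and C5 are the two ends of the chain N8, S7, C9, C1, C5.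

Which other bonds change in the drawing? C5-C1 drops to a single bond and C1-C9 rises to a double bond. The sulfur-nitrogen bond is drawn double on the left and single on the right.

What is new in the product, `[CH2:9]=[C:1](C)[CH2:5][N:8]([S:7]C)C(=O)COC`? N8 now bears C5, S7 and the acyl carbon through three single bonds, and S7 bears the methyl group and N8, with no stereocentre at sulfur.

Barriers from the reactant at its lowest located minimum, in electronic energy, in the gas phase, on geometries optimised at B3LYP-D3(BJ)/def2-SVP. At B3LYP-D3(BJ)/def2-SVP this step's barrier is 15.8 kcal/mol, at B3LYP-D3(BJ)/def2-TZVP 18.2 kcal/mol: a move by +2.4 kcal/mol. The median move among 70 steps of its class computed alike is +3.6 kcal/mol; eight of ten of those steps lie between +2.7 kcal/mol and +4.5 kcal/mol: this step lies under the lower end of that span. For a next step computed alike, put the B3LYP-D3(BJ)/def2-TZVP barrier at the B3LYP-D3(BJ)/def2-SVP barrier plus the class's median, allowance 0.9 kcal/mol: of the steps counted, eight of ten or more bear that out. Before anything is added, this step's two barriers stand 2.4 kcal/mol apart; the sum with the median, 19.4 kcal/mol, is 1.2 kcal/mol off, outside the allowance. This step is one of the 70 steps counted.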